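`C/[N+:2]([O-:7])=[CH:4]/c1cccs1.CC[C:3]#[CH:9]`

We begin with the ring of five reacting atoms at the saddle point, O7, N2, C4, C9 and C3, and we write the reaction beside it: `C/[N+:2]([O-:7])=[CH:4]/c1cccs1.CC[C:3]#[CH:9]>>CC[C:3]1=[CH:9][C@@H:4](c2cccs2)[N:2](C)[O:7]1`. As drawn, from left to right, this step is a 1,3-dipolar cycloaddition of a nitrone to an alkyne.

Let us read the drawing. N2 carries the methyl group and O7, and C4 carries the thiophene ring. On the other partner, C3 carries the ethyl group and C9 its hydrogen. Two bonds form, C4-C9 and O7-C3. C4-N2 drops to a single bond, and C9-C3 drops to a double bond.

We take the saddle point and the minima on both sides as optimised at B3LYP-D3(BJ)/def2-SVP, and every other level we discuss is a single point on those structures. On the board we note the setting, unless another is named: electronic energy, B3LYP-D3(BJ)/def2-SVP, the gas phase, with a barrier measured from the complex of the two partners. So our questions are these. How high is the barrier at each level? What reaction energy does each level give? How far does each barrier stand from the value at the level of the geometry?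

In the calculation, keeping the structures of the saddle point and of the minima on both sides as B3LYP-D3(BJ)/def2-SVP gave them, the barrier in electronic energy above the complex of the two partners in the gas phase is 20.9 kcal/mol at B3LYP-D3(BJ)/def2-SVP, 23.0 kcal/mol at B3LYP/def2-SVP, 19.9 kcal/mol at B3LYP-D3(BJ)/6-31G(d), 20.8 kcal/mol at M06-2X/6-31G(d), 24.4 kcal/mol at M06-2X/def2-TZVP and 25.9 kcal/mol at ωB97X-D/def2-TZVP.

Now the reaction energies, in the same order of levels. We write down a reaction energy that comes to -33.0 kcal/mol in electronic energy between the minima at the two ends of the path at B3LYP-D3(BJ)/def2-SVP in the gas phase, and beside it a reaction energy that comes to -32.1 kcal/mol in electronic energy between the minima at the two ends of the path at B3LYP/def2-SVP//B3LYP-D3(BJ)/def2-SVP in the gas phase. The next line of the board holds a reaction energy that comes to -34.8 kcal/mol in electronic energy between the minima at the two ends of the path at B3LYP-D3(BJ)/6-31G(d)//B3LYP-D3(BJ)/def2-SVP in the gas phase, and then a reaction energy that comes to -41.5 kcal/mol in electronic energy between the minima at the two ends of the path at M06-2X/6-31G(d)//B3LYP-D3(BJ)/def2-SVP in the gas phase. The last line holds a reaction energy that comes to -35.4 kcal/mol in electronic energy between the minima at the two ends of the path at M06-2X/def2-TZVP//B3LYP-D3(BJ)/def2-SVP in the gas phase, and then a reaction energy that comes to -36.0 kcal/mol in electronic energy between the minima at the two ends of the path at ωB97X-D/def2-TZVP//B3LYP-D3(BJ)/def2-SVP in the gas phase.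

We return to the barriers and take each level against the level of the geometry. We begin with the dispersion term: at B3LYP-D3(BJ)/def2-SVP, in electronic energy, the D3(BJ) dispersion term lowers the barrier, counted from the complex of the two partners, by 2.1 kcal/mol. We keep one functional and change the basis set: going from B3LYP-D3(BJ)/def2-SVP to B3LYP-D3(BJ)/6-31G(d)//B3LYP-D3(BJ)/def2-SVP, in electronic energy in the gas phase, moves the barrier, counted from the complex of the two partners, by 1.0 kcal/mol: the two values count as about the same. We keep that basis set and change the functional: going from B3LYP-D3(BJ)/def2-SVP to M06-2X/6-31G(d)//B3LYP-D3(BJ)/def2-SVP, in electronic energy in the gas phase, moves the barrier, counted from the complex of the two partners, by 0.1 kcal/mol: the two values count as about the same. With that functional we change the basis set: going from B3LYP-D3(BJ)/def2-SVP to M06-2X/def2-TZVP//B3LYP-D3(BJ)/def2-SVP, in electronic energy in the gas phase, raises the barrier, counted from the complex of the two partners, by 3.5 kcal/mol. On that basis set we take a third functional: going from B3LYP-D3(BJ)/def2-SVP to ωB97X-D/def2-TZVP//B3LYP-D3(BJ)/def2-SVP, in electronic energy in the gas phase, raises the barrier, counted from the complex of the two partners, by 5.0 kcal/mol.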